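We start with the groups around the manganese, and we put the whole step on the board: `C[C@@H]1CC[C:1](=[O:7])[C@@H]2CC[C@@H](C(C)(C)O)C[C@@]12C.[MnH:4]<-1<-2(<-[C-]#[O+])(<-[P:2](CC[NH:5]1CC[P:3]2(C)C)(C)C)<-[C-]#[O+]>>C[C@@H]1CC[C@H:1]([O-:7])[C@@H]2CC[C@@H](C(C)(C)O)C[C@@]12C.[Mn+:4]<-1<-2(<-[NH:5](CC[P:3]2(C)C)CC[P:2]1(C)C)(<-[C-]#[O+])<-[C-]#[O+]`

At the start Mn4 holds two carbon monoxide ligands and an amine pincer with two dimethylphosphino arms. We also mark H4 on Mn4 and H5 on N5, and in the partner we mark the ketone C1-O7, set in a fused pair of carbon rings with a tertiary alcohol on the other ring. As the drawing has it, C1-H4 forms, and Mn4-H4 breaks. The step is the shift of a hydride from a pincer complex of manganese to a carbonyl group, as far as the ion pair. The two molecules lie together as one complex at the start. OrbMol v2 (a neural network potential) gave geometries and energies. The complex was taken as a singlet throughout.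

The forecaster saw the drawing, the kind of step, the method and a note on the starting form, and no number. The forecaster judged H4 strongly hydridic, reasoning that the two dimethylphosphino arms and the amine donated enough to outweigh the withdrawal by the carbon monoxide ligands. It took the ketone for the poorer partner, with C1 hindered by the neighbouring branched ring-fusion centre and only moderately electrophilic. It held the amine proton H5 to be the decisive feature, expecting it to hold O7 by a hydrogen bond as charge built there, at the transition state and at the end alike. It reasoned that separating charge stayed costly and left an open site on the metal, and it called the step moderately uphill, softened by the attraction within the ion pair. It argued that the barrier had to exceed that cost, as the ion pair ought to lie in a shallow well, with strain at C1 and the loss of the metal-hydride bond added on top. Because the step ran uphill, it expected a somewhat late saddle point, with H4 well away from Mn4 and C1-H4 still short of a finished bond.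

Now we turn to the calculation. OrbMol v2 was fitted to ωB97M-V/def2-TZVPD; a small network trained at that level on like steps corrected its electronic energies. The electronic energies include no zero-point energy, while a hydrogen moves in this step. Counting starts at the starting form, in gas-phase electronic energy. We find a saddle point 14.9 kcal/mol above the start. The barrier starts from one conformer and arrangement of the partners, and a lower one may exist. The forecast of 17.0 kcal/mol for the barrier ended up 2.1 kcal/mol too high. The second minimum sits 13.9 kcal/mol above the first, and on end minus start the forecaster gave 9.0 kcal/mol, which is 4.9 kcal/mol too low. That leaves a barrier that comes to 1.0 kcal/mol for the way back, and in one direction, forward or back, the barrier lies near the error of the method.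

How far has H4 travelled? C1-H4 comes to 1.55 Å at the saddle point, and the forecast of 1.52 Å for C1-H4 at the transition state proved 0.03 Å too short. At the saddle point Mn4-H4 measures 1.75 Å, and the guess for Mn4-H4 at the saddle point, 1.77 Å, proved 0.02 Å too long. We add at the transition state the angle Mn4-H4-C1 comes to 152° to the board.

What does the amine proton do meanwhile? At the transition state O7···H5 comes to 1.72 Å, and N5-H5 measures 1.04 Å at the saddle. O7-C1 is 1.26 Å at the transition state.

What of the frame around Mn4? Mn4-N5 is 2.13 Å at the transition state, and Mn4-P2 is 2.25 Å at the saddle point.

And what do we hold once the hydrogen has crossed? At the end H5 is still on N5 and holds O7, and the two ions lie together as a pair. At the end H4 still bridges to Mn4, a contact that is not drawn. No bond lengths are given for the start and the end, as too few were checked. The remaining steps of the cycle were not calculated.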